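`Clc1ccccc1[C:6]#[N+:2][O-:4].FC(F)(F)[C:8]#[CH:9]`

How much does the group on C6 change the barrier when a nitrile oxide adds to this trifluoromethyl alkyne?

Start with what the drawing shows, here for the 2-chlorophenyl member: `Clc1ccccc1[C:6]#[N+:2][O-:4].FC(F)(F)[C:8]#[CH:9]>>FC(F)(F)[c:8]1[o:4][n:2][c:6](-c2ccccc2Cl)[cH:9]1`. The dipole runs C6, N2, O4. As drawn, C6 is triple-bonded to N2, N2 carries the positive charge and O4 the negative one. C6 also bears the group that varies. In the alkyne, C8 bears the trifluoromethyl group and C9 bears a hydrogen. Two bonds form, C6-C9 and O4-C8, and the reacting atoms make up a ring of five atoms at the transition state.

All of that is shared, and what differs sits on C6 alone. The members fall into three groups as drawn. In the 2-chlorophenyl and 2-fluorophenyl members, a halogen stands on the ring carbon next to the carbon bonded to C6. In the 3-fluorophenyl member, `[O-:4][N+:2]#[C:6]c1cccc(F)c1`, the fluorine stands two ring bonds from that carbon, and in the 4-fluorophenyl member, `[O-:4][N+:2]#[C:6]c1ccc(F)cc1`, it stands three ring bonds from it. The trimethylsilyl member, `C[Si](C)(C)[C:6]#[N+:2][O-:4]`, has no ring at all: silicon is bonded directly to C6 and carries three methyl groups.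

Before any number, take the reasoning that a forecaster built on these drawings. The forecaster reasoned that the alkyne was electron-poor and that the dipole should act as the donor. It reasoned that silicon would push electrons toward C6 and would have no conjugation to lose, and it expected the trimethylsilyl member to have the lowest barrier. The forecaster thought that each aryl group would stabilise the linear reactant by conjugation, and that this would be partly given up as C6 bends. A para fluorine should partly offset its inductive pull by giving electrons back to the ring, so the 4-fluorophenyl member should come next. A meta fluorine would only withdraw, and the forecaster expected a slightly higher barrier for the 3-fluorophenyl member. An ortho fluorine should withdraw from close range and also get in the way of the alkyne, so the 2-fluorophenyl member should sit higher still. The forecaster expected that the larger ortho chlorine would get in the way most of all and give the highest barrier.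

Now for the energies: what follows is electronic energy at ωB97M-V/def2-TZVP on geometries from B3LYP-D3(BJ)/def2-SVP in the gas phase, with each barrier counted from the separated molecules, wherever nothing else is named.

The blind forecast that the barriers would rise in the order the trimethylsilyl member, the 4-fluorophenyl member, the 3-fluorophenyl member, the 2-fluorophenyl member and the 2-chlorophenyl member does not hold: in rising order of the barrier in electronic energy above the separated molecules at ωB97M-V/def2-TZVP//B3LYP-D3(BJ)/def2-SVP in the gas phase: the 4-fluorophenyl member, 12.6 kcal/mol, and the 2-fluorophenyl member, 12.7 kcal/mol, and the 3-fluorophenyl member, 12.8 kcal/mol, and the 2-chlorophenyl member, 13.1 kcal/mol, about the same; the trimethylsilyl member, 17.2 kcal/mol.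

Across the series the calculation finds a range of 4.6 kcal/mol between the lowest and the highest value of the barrier in electronic energy above the separated molecules at ωB97M-V/def2-TZVP//B3LYP-D3(BJ)/def2-SVP in the gas phase in the series.

What about the reaction energy of each member? With the chlorine, the calculation has a reaction energy for the 2-chlorophenyl member of -85.8 kcal/mol in electronic energy between the separate, relaxed molecules of the two sides at ωB97M-V/def2-TZVP//B3LYP-D3(BJ)/def2-SVP in the gas phase. Fluorine in that same ring position brings a reaction energy for the 2-fluorophenyl member of -87.3 kcal/mol in electronic energy between the separate, relaxed molecules of the two sides at ωB97M-V/def2-TZVP//B3LYP-D3(BJ)/def2-SVP in the gas phase. Two ring bonds away, the fluorine gives a reaction energy for the 3-fluorophenyl member of -86.9 kcal/mol in electronic energy between the separate, relaxed molecules of the two sides at ωB97M-V/def2-TZVP//B3LYP-D3(BJ)/def2-SVP in the gas phase. Three ring bonds away, the figure is a reaction energy for the 4-fluorophenyl member of -86.7 kcal/mol in electronic energy between the separate, relaxed molecules of the two sides at ωB97M-V/def2-TZVP//B3LYP-D3(BJ)/def2-SVP in the gas phase. Silicon on C6 comes with a reaction energy for the trimethylsilyl member of -71.8 kcal/mol in electronic energy between the separate, relaxed molecules of the two sides at ωB97M-V/def2-TZVP//B3LYP-D3(BJ)/def2-SVP in the gas phase.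

How far have the new bonds come at the transition state? The bond orders are of Wiberg's kind, in the IAO basis and the charges are IAO charges, at B3LYP-D3(BJ)/def2-SVP. The transition state is early in all five members. On average the two forming bonds stand at 22% of their change in bond order at the transition state of the trimethylsilyl member. Among the aryl groups, on average the two forming bonds stand at 20% of their change in bond order at the transition state of the 2-chlorophenyl member, and on average the two forming bonds stand at 19% of their change in bond order at the transition state of the 2-fluorophenyl member. Likewise, on average the two forming bonds stand at 19% of their change in bond order at the transition state of the 4-fluorophenyl member, and on average the two forming bonds stand at 19% of their change in bond order at the transition state of the 3-fluorophenyl member.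

For the forming O4-C8 contact, in rising order of the length of O4-C8 at the transition state: the trimethylsilyl member, 2.24 Å; the 2-chlorophenyl member, 2.29 Å, and the 2-fluorophenyl member, 2.29 Å, and the 4-fluorophenyl member, 2.29 Å, and the 3-fluorophenyl member, 2.30 Å, about the same.

How evenly do the two bonds change? For the two ortho halogens, the calculation assigns a synchronicity of 0.88 at the transition state of the 2-chlorophenyl member and a synchronicity of 0.87 at the transition state of the 2-fluorophenyl member. The remaining members have a synchronicity of 0.88 at the transition state of the 4-fluorophenyl member, a synchronicity of 0.87 at the transition state of the 3-fluorophenyl member and a synchronicity of 0.87 at the transition state of the trimethylsilyl member.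

Finally, look at the atom that carries the varied group: in rising order of the charge on C6 at the transition state: the trimethylsilyl member, -0.25 e; the 2-chlorophenyl member, 0.03 e, and the 2-fluorophenyl member, 0.03 e, and the 4-fluorophenyl member, 0.03 e, and the 3-fluorophenyl member, 0.04 e, about the same.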